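Student: Which number is "the barrier" of this step, `COC(=O)C[S@@:5](=O)[O:7][CH2:3][C:8](C)=[CH2:1]>>COC(=O)C[S:5](=O)([CH2:1][C:8](C)=[CH2:3])=[O:7]`?

Tutor: Begin with the bonds: C1-S5 forms and C3-O7 breaks. In the reactant, S5 is bonded to O7, O7 to C3, C3 to C8, and C8 carries the double bond to C1. In the product, S5 holds C1 directly, C1-C8 drops to a single bond, C8-C3 rises to a double bond, and O7-S5 rises to a double bond. The atoms S5, O7, C3, C8 and C1 make up the ring of five atoms at the transition state. The step drawn here, read from left to right, is a [2,3] rearrangement of an allyl sulfinate to an allyl sulfone.

So there is one saddle point, and several questions to put to it. How high does it stand above the reactant? How far does that figure move with the kind of energy, and how far with the level of theory? Where does the step end?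

We need a convention for the energies. The setting, unless another is named: electronic energy, ωB97M-V/def2-TZVP//B3LYP-D3(BJ)/def2-SVP, the gas phase, with a barrier measured from the reactant at its lowest located minimum. On that footing the calculation gives the step a 37.5 kcal/mol barrier at ωB97M-V/def2-TZVP//B3LYP-D3(BJ)/def2-SVP in the gas phase, in electronic energy, above the reactant at its lowest located minimum.

Now go through the kinds of energy, one at a time. With zero-point energy included, the step has a 36.0 kcal/mol barrier at ωB97M-V/def2-TZVP//B3LYP-D3(BJ)/def2-SVP in the gas phase, in electronic energy with zero-point energy, above the reactant at its lowest located minimum. Enthalpy gives a 35.9 kcal/mol barrier at ωB97M-V/def2-TZVP//B3LYP-D3(BJ)/def2-SVP in the gas phase, in enthalpy, above the reactant at its lowest located minimum.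

The free energy of activation is the difference in free energy between the transition state and the reactant, the quantity that transition-state theory places in the exponent of the rate constant.

Free energy gives a 36.1 kcal/mol barrier at ωB97M-V/def2-TZVP//B3LYP-D3(BJ)/def2-SVP in the gas phase, in free energy (harmonic, 1 atm), above the reactant at its lowest located minimum. The treatment of the low modes brings a 36.1 kcal/mol barrier at ωB97M-V/def2-TZVP//B3LYP-D3(BJ)/def2-SVP in the gas phase, in free energy (low modes after Grimme, 1 atm), above the reactant at its lowest located minimum. The choice of standard state brings a 36.1 kcal/mol barrier at ωB97M-V/def2-TZVP//B3LYP-D3(BJ)/def2-SVP in the gas phase, in free energy (harmonic, 1 M), above the reactant at its lowest located minimum. With both choices made, the step has a 36.1 kcal/mol barrier at ωB97M-V/def2-TZVP//B3LYP-D3(BJ)/def2-SVP in the gas phase, in free energy (low modes after Grimme, 1 M), above the reactant at its lowest located minimum. The same comparison can also be stated as a shift. Going from electronic energy to free energy (harmonic, 1 atm) at B3LYP-D3(BJ)/def2-SVP in the gas phase lowers the barrier, counted from the reactant at its lowest located minimum, by 1.4 kcal/mol.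

Next, hold the structures still and change the method. One set of structures, the saddle point and the minima on both sides as optimised at B3LYP-D3(BJ)/def2-SVP, gives a barrier in electronic energy above the reactant at its lowest located minimum in the gas phase of 38.2 kcal/mol at B3LYP-D3(BJ)/def2-SVP, 36.3 kcal/mol at B3LYP-D3(BJ)/6-31G(d), 30.2 kcal/mol at B3LYP-D3(BJ)/def2-TZVP and 37.5 kcal/mol at ωB97M-V/def2-TZVP. Each change can be read as a shift as well. From B3LYP-D3(BJ)/def2-SVP to B3LYP-D3(BJ)/6-31G(d)//B3LYP-D3(BJ)/def2-SVP the barrier, counted from the reactant at its lowest located minimum, falls by 1.9 kcal/mol; both barriers are in electronic energy in the gas phase. The other basis set comes next. From B3LYP-D3(BJ)/def2-SVP to B3LYP-D3(BJ)/def2-TZVP//B3LYP-D3(BJ)/def2-SVP the barrier, counted from the reactant at its lowest located minimum, falls by 8.0 kcal/mol; both barriers are in electronic energy in the gas phase.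

Last, look at where the step leads. The step shows a reaction energy of 1.4 kcal/mol at B3LYP-D3(BJ)/def2-SVP in the gas phase, in electronic energy, between the minima at the two ends of the path. It also shows a reaction energy of -11.7 kcal/mol at ωB97M-V/def2-TZVP//B3LYP-D3(BJ)/def2-SVP in the gas phase, in electronic energy, between the minima at the two ends of the path.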